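The groups on the reacting atoms can be read straight off the drawing `[CH:3]#[N+:8][NH-:6].CC(C)N(C)[C:9]#[N:1]>>CC(C)N(C)[c:9]1[nH:6][n:8][cH:3][n:1]1`. The step drawn here, read from left to right, is a 1,3-dipolar cycloaddition of a nitrile imine to a nitrile.

The nitrile imine `[CH:3]#[N+:8][NH-:6]` has a hydrogen at each end and no other group. Its carbon end, C3, carries one hydrogen. The middle atom, N8, carries a formal plus charge and is joined to C3 by a triple bond. The far end, N6, carries one hydrogen and a formal minus charge, and is joined to N8 by a single bond.

The nitrile `CC(C)N(C)[C:9]#[N:1]` has all its groups on one side. Its carbon, C9, is triple-bonded to N1 and also attached to an amine nitrogen, and that nitrogen holds a methyl group and an isopropyl group. N1 is the open end of the molecule, with nothing attached beyond C9. The amine nitrogen is not a reacting atom, and it stays on C9 on both sides of the arrow.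

Two bonds form, and they pair the ends of one molecule with the ends of the other. C3-N1 forms between the carbon end of the nitrile imine and the open nitrogen of the nitrile. N6-C9 forms between the far nitrogen of the nitrile imine and the carbon that holds the amino group. C3-N8 and N1-C9 remain as links between their atoms, but neither is a triple bond any longer.

What is new in the product `CC(C)N(C)[c:9]1[n:1][cH:3][n:8][nH:6]1` is a neutral five-membered ring of C3, N1, C9, N6 and N8, with the two formal charges gone. C3 and N6 each keep their hydrogen, C9 bears the amino group, and N1 and N8 are bare ring nitrogens.

On geometries from B3LYP-D3(BJ)/def2-SVP throughout: electronic energies in the gas phase, with barriers from the separated molecules. The barrier of this step: 9.9 kcal/mol at B3LYP/def2-SVP; 5.6 kcal/mol at B3LYP-D3(BJ)/def2-SVP; the move, -4.3 kcal/mol. Over 32 steps of the class, computed alike, that change has a median of -5.5 kcal/mol; its middle eight tenths run from -6.8 kcal/mol to -4.6 kcal/mol: this step lies over the upper end of that span. The barrier at B3LYP/def2-SVP with the class's median added came within 1.3 kcal/mol of the barrier at B3LYP-D3(BJ)/def2-SVP in eight of ten or more of these steps: allow for as much on a next step of the class. This step's own sum, 4.4 kcal/mol, misses its barrier at B3LYP-D3(BJ)/def2-SVP by 1.2 kcal/mol: within the allowance; that allowance is the span's longer side: a step can lie beyond the nearer end of the span and within the allowance; with nothing added the two barriers lie 4.3 kcal/mol apart; this step is itself among the 32 steps counted.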